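`C[c:9]1[n:4][n:3](C#N)[c:8](=O)[o:7]1`

Start with what you can read off the drawing. The ring has five atoms. Going round it, you meet C9, N4, N3, C8 and O7. C9 carries a methyl group, N3 carries a cyano group, and C8 carries a carbonyl oxygen. Here is the step as drawn: `C[c:9]1[n:4][n:3](C#N)[c:8](=O)[o:7]1>>C[C:9]#[N+:4][N-:3]C#N.O=[C:8]=[O:7]`. The step drawn here, read from left to right, is a loss of carbon dioxide from a 1,3,4-oxadiazol-2(3H)-one to a nitrile imine. Two bonds break, C9-O7 and N3-C8. On the right you find an open chain with the cyano group still on N3, and carbon dioxide with C8 and O7 in it.

What should you expect from these structures alone? The forecaster reasoned that carbon dioxide would be a cheap fragment to release, but that the open dipole would be costly and the ring delocalization would be lost. The forecaster concluded that the step should be uphill in electronic energy. It inferred its barrier from that climb and from the two bonds to break. The forecaster expected C9-O7 to change first and N3-C8 to let go afterwards. It thought the bond at C9 weak, and it reasoned that stretching it would let the carbon dioxide fragment start to straighten. The forecaster pictured both bonds breaking across a single saddle with no intermediate. The forecaster reasoned that an uphill step should have a transition state like the products, so it expected a late one.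

Now walk the path. Unless the sentence names something else, read every energy as electronic energy at B3LYP-D3(BJ)/def2-SVP in the gas phase and every barrier as measured from the minimum at the reactant end of the path. Bond orders are Wiberg bond orders in the IAO basis. Watch C9-O7 and N3-C8 on the climb: 26% of the way along the stretch of the path in which the bonds change, the electronic energy at B3LYP-D3(BJ)/def2-SVP in the gas phase lies 29.9 kcal/mol above the minimum at the reactant end of the path; C9-O7 measures 1.76 Å (bond order 0.68), N3-C8 measures 1.61 Å (0.77).

What of each breaking bond on its own? C9-O7 is half changed at 36% of the stretch of the path in which the bonds change, and N3-C8 is half changed at 47% of that stretch. And do the two go one after the other? The blind forecast that C9-O7 would change before N3-C8 along the path has the numbers leaning its way: they put C9-O7 ahead, though not by enough on every measure for a firm call.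

Where does the transition state lie? 58% of the stretch of the path in which the bonds change lies before the transition state. Look at C9-O7 and N3-C8 there: 58% of the way along the stretch of the path in which the bonds change, the electronic energy at B3LYP-D3(BJ)/def2-SVP in the gas phase lies 47.1 kcal/mol above the minimum at the reactant end of the path; C9-O7 measures 2.12 Å (bond order 0.22), N3-C8 measures 1.90 Å (0.39). From the point at 58% of that stretch the energy has 19.7 kcal/mol yet to fall to the minimum at the product end of the path. The step as a whole carries a reaction energy of 27.4 kcal/mol between the minima at the two ends of the path, in electronic energy at B3LYP-D3(BJ)/def2-SVP in the gas phase.

How high is the climb from the reactant end? The climb comes out as a 52.7 kcal/mol barrier above the minimum at the reactant end of the path, in electronic energy at ωB97M-V/def2-TZVP//B3LYP-D3(BJ)/def2-SVP in the gas phase. The path's own profile has a 47.1 kcal/mol barrier above the minimum at the reactant end of the path, in electronic energy at B3LYP-D3(BJ)/def2-SVP in the gas phase. The blind forecast of 35.0 kcal/mol for the barrier in electronic energy above the minimum at the reactant end of the path at B3LYP-D3(BJ)/def2-SVP in the gas phase was 12.1 kcal/mol too low. The blind forecast that the transition state would be late holds: the two breaking bonds have made 71% of their change in bond order at the transition state, on average: by that measure (under 40% early, over 60% late) it is late; where it lies on the way, in per cent of the stretch, is another measure. On the shape of the profile, the blind forecast that the path would run in one stage holds: the path runs in one stage.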